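Student: What does the path of this allylic selenoxide look like, bond by bond?

Tutor: Let us start from the drawing and take it slowly: `COC(=O)C[C:3](=[CH2:4])[CH2:9][Se@@:6](C)=[O:5]>>COC(=O)C[C:3]([CH2:4][O:5][Se:6]C)=[CH2:9]`. On the left, Se6 carries a methyl group, a double bond to the oxygen O5, and a single bond to the methylene carbon C9. C9 sits on C3. C3 holds a double bond to the terminal methylene carbon C4, and it also carries a methylene group that leads to the methyl ester. On the right, O5 is bonded to C4, Se6 stays on O5 and keeps its methyl group, and C9 is the terminal methylene carbon on C3. The ester group and the methyl group on selenium look the same on both sides.

The step drawn here, read from left to right, is a [2,3]-sigmatropic rearrangement of an allylic sulfoxide or selenoxide (the Mislow-Evans type).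

Now read off what has to change. One bond forms, C4-O5, and one breaks, C9-Se6. C3-C9 rises to a double bond, while C4-C3 and Se6-O5 each drop to a single bond. C4 and C9 are both bonded to C3, so O5 arrives at the carbon two bonds away from C9 along the drawn chain. At the transition state the reacting atoms C3, C4, O5, Se6 and C9 form a ring of five atoms.

Now for the path itself. What follows is electronic energy at B3LYP-D3(BJ)/def2-SVP in the gas phase, with each barrier counted from the minimum at the reactant end of the path, wherever nothing else is named. Bond orders are Wiberg bond orders in the IAO basis and charges are IAO charges.

Where does the transition state lie? 49% of the stretch of the path in which the bonds change lies before the transition state. What does bond order say about its position? The two forming and breaking bonds have made 41% of their change in bond order at the transition state, on average: by that measure (under 40% early, over 60% late) it is central; where it lies on the way, in per cent of the stretch, is another measure.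

Now look at C4-O5 and C9-Se6 in the calculation: 49% into the stretch of the path in which the bonds change, the electronic energy at B3LYP-D3(BJ)/def2-SVP in the gas phase stands at 10.0 kcal/mol above the minimum at the reactant end of the path; C4-O5 is 2.11 Å long (bond order 0.34), C9-Se6 is 2.51 Å long (0.42).

How high is the barrier of this step? The calculation gives a barrier of 10.0 kcal/mol at B3LYP-D3(BJ)/def2-SVP in the gas phase, in electronic energy, above the minimum at the reactant end of the path. Beside it stands a barrier of 18.1 kcal/mol at ωB97M-V/def2-TZVP//B3LYP-D3(BJ)/def2-SVP in the gas phase, in electronic energy, above the minimum at the reactant end of the path.

Along the path the bonds change in one stage.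

Then take C4-O5 and C9-Se6 once again: 99% into the stretch of the path in which the bonds change, the electronic energy at B3LYP-D3(BJ)/def2-SVP in the gas phase stands at 7.5 kcal/mol below the minimum at the reactant end of the path; C4-O5 is 1.46 Å long (bond order 0.91), C9-Se6 is 2.94 Å long (0.05).

The point at 99% of that stretch is not the path's end: its energy stands 8.5 kcal/mol above the minimum at the product end of the path. The whole step comes with a reaction energy of -16.0 kcal/mol at B3LYP-D3(BJ)/def2-SVP in the gas phase, in electronic energy, between the minima at the two ends of the path.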